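`C[C:6]1([CH3:5])ON[C:1](=O)[NH:3]1`

Two methyl groups sit on C6, one of them C5, and C6 also holds the ring oxygen and N3, while next to N3 stands the carbonyl carbon C1: `C[C:6]1([CH3:5])ON[C:1](=O)[NH:3]1>>[H]/[N:3]=[C:6](\C)ON[C:1](=O)[CH3:5]`. The bonds that change in this step: a carbon-carbon bond forms, a carbon-carbon bond breaks, a carbon-nitrogen bond breaks and a carbon-nitrogen single bond becomes a double bond; the members of its class, steps that start from one molecule, drawn from two public data sets and recomputed here, share this pattern. Of a structure only the changing bonds, and which of them have an atom in common, decide on membership; 10 non-hydrogen atoms is the largest member's size. The reactant is one molecule, a five-membered ring running from C6 through the ring oxygen and the second ring nitrogen to C1, then N3 and back to C6. N3 bears a hydrogen, as does the second ring nitrogen, and C1 carries its carbonyl oxygen between those two nitrogens. Neither side of the drawing has a formal charge. C5 is a methyl carbon with three hydrogens, and it changes partner in this step: the C1-C5 bond forms and the C6-C5 bond breaks. The N3-C1 bond breaks as well, and the ring opens. C6-N3 rises to a double bond. At the saddle point the reacting atoms C1, N3, C6 and C5 form a ring of four atoms. The product is an open chain: C1 now bears C5 as a methyl group, giving an acetyl group on the nitrogen, and N3, with its hydrogen, is an imine nitrogen on C6, which now bears one methyl group and the oxygen. Gas phase, electronic energies, barriers from the minimum at the reactant end of the path; the geometries come from B3LYP-D3(BJ)/def2-SVP. From B3LYP/def2-SVP to B3LYP-D3(BJ)/def2-SVP this step's barrier goes from 87.0 kcal/mol to 86.5 kcal/mol: by -0.5 kcal/mol. The class's own record, 162 steps computed alike: a median move of -0.6 kcal/mol, eight of ten from -1.7 kcal/mol to +0.2 kcal/mol: this step lies inside that span. A median move of -0.6 kcal/mol is less than the scatter around it: the allowance counts for more than the median; the barrier at B3LYP-D3(BJ)/def2-SVP of a next step computed alike is estimated by its barrier at B3LYP/def2-SVP with the class's median added, give or take 1.1 kcal/mol: of the steps counted, eight of ten or more bear that out. This step's own barriers, 87.0 kcal/mol at B3LYP/def2-SVP and 86.5 kcal/mol at B3LYP-D3(BJ)/def2-SVP, differ by 0.5 kcal/mol; the sum with the median, 86.4 kcal/mol, is 0.1 kcal/mol off, within the allowance. The 162 steps counted include this step.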